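`C[C:9](C)=[C:7](N)[CH2:4][CH:8]=O`

Student: How high is the barrier for moving the formyl group from C4 to C9 in this amino alkene, and what does the transition state look like?

Tutor: Let us begin with what a forecaster could see and what was hidden from it. It had the two drawn structures, the reactant `C[C:9](C)=[C:7](N)[CH2:4][CH:8]=O` and the product `C[C:9](C)([CH:8]=O)[C:7](N)=[CH2:4]`, the list of bonds that change, and the method. It had none of the energies or distances of the calculation.

Read the drawing yourself. C8 is the formyl carbon, and in the reactant it hangs on the methylene carbon C4. C4 is joined to C7, which bears the amino group, and C7 is doubly bonded to C9, the carbon with the two methyl groups. In the product the formyl carbon sits on C9 instead. C4-C8 breaks and C9-C8 forms. C7-C9 drops to a single bond, and C4-C7 rises to a double bond. The reacting atoms C4, C7, C9 and C8 make a ring of four atoms at the saddle point.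

From this the forecaster reasoned that a shift through such a small ring should be costly. It thought that the amino group on C7 would help C9 to attack the carbonyl carbon, and that the carbonyl oxygen would take up electron density on C8. To the forecaster the transition state would therefore be polarised, and the cost should come out below that of an unassisted alkyl shift. The forecaster judged that both ends of the three-carbon chain would be involved to a like degree, so it expected the transition state to be central. It also expected the breaking bond to be the shorter of the two, since the forecaster thought the two methyl groups on C9 would keep the incoming formyl carbon at a distance.

Now to the optimised saddle point, geometry ahead of energy. Its vibrational analysis has a single imaginary frequency of 611i cm-1, and the path runs in one stage. For the new bond the structure has C9-C8 at 1.86 Å at the transition state, against C9-C8 at 1.53 Å at the product end of the path. The blind forecast of 2.20 Å for C9-C8 at the transition state is 0.34 Å longer than the calculated value. The departing bond starts with C4-C8 at 1.52 Å at the reactant end of the path, and the saddle point has C4-C8 at 1.85 Å at the transition state. On this distance, the forecast of 2.10 Å for C4-C8 is 0.25 Å longer than the calculated value.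

How far have the bonds come? A word on definitions is needed here: the charges are IAO charges and the bond orders are of Wiberg's kind, in the IAO basis. The formyl carbon is tied to both ends, with a bond order of 0.54 for C9-C8 at the transition state and a bond order of 0.58 for C4-C8. Along the chain the calculation finds a bond order of 1.16 for C4-C7 and a bond order of 1.13 for C7-C9. Counted as progress, C9-C8 stands at 57% of its change in bond order, while C4-C8 stands at 42% of its change in bond order. For the pair, the two forming and breaking bonds have made 50% of their change in bond order on average. That brings us to the place of the saddle point on the path: the blind forecast that the transition state would be central holds: the transition state is central.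

Your main question was about the height. The convention comes before any energy: what follows is electronic energy at B3LYP-D3(BJ)/def2-SVP in the gas phase wherever nothing else is named, with each barrier counted from the minimum at the reactant end of the path. The two ends of the path are linked by a reaction energy in electronic energy between the minima at the two ends of the path at B3LYP-D3(BJ)/def2-SVP in the gas phase that comes to -0.1 kcal/mol. Two other functionals were applied to the same geometries. One of them yields a barrier of 41.1 kcal/mol in electronic energy above the minimum at the reactant end of the path at M06-2X/def2-TZVP//B3LYP-D3(BJ)/def2-SVP in the gas phase. The other yields a barrier of 42.2 kcal/mol in electronic energy above the minimum at the reactant end of the path at ωB97M-V/def2-TZVP//B3LYP-D3(BJ)/def2-SVP in the gas phase. With the method of the geometries themselves, the climb to the four-membered saddle point comes out as a barrier of 43.4 kcal/mol in electronic energy above the minimum at the reactant end of the path at B3LYP-D3(BJ)/def2-SVP in the gas phase. The blind forecast of 34.0 kcal/mol for the barrier in electronic energy above the minimum at the reactant end of the path at B3LYP-D3(BJ)/def2-SVP in the gas phase lies 9.4 kcal/mol under the calculated value.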